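Which groups sit on the reacting atoms? The reaction as drawn is `C[C:5]#[C:2]C.COCO[BH:1]OCOC>>COCO[B:1](OCOC)/[C:5](C)=[CH:2]/C`. In the alkyne `C[C:5]#[C:2]C`, C5 and C2 are the two carbons of the triple bond, and each bears one methyl group, so the two ends carry the same substituent and differ by their labels alone. In the borane `COCO[BH:1]OCOC`, B1 has three neighbours, H1 and two oxygen atoms, and each oxygen carries a methoxymethyl group. No atom on either side is drawn with a formal charge.

The step drawn here, read from left to right, is a hydroboration of an alkyne by a free monomeric borane, boron and hydrogen adding to one side over four centres.

Which bonds change, and between which atoms? Two bonds form: C5-B1 joins the boron to one alkyne carbon, and C2-H1 puts the hydrogen on the other. One bond breaks: B1-H1. The link C5-C2, drawn triple in the alkyne, is drawn double in the product.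

What does each reacting atom bear at the end? In `C/[CH:2]=[C:5](\C)[B:1](OCOC)OCOC`, C5 carries B1 and its methyl group, C2 carries the former H1 and its methyl group, and B1 bears C5 where it bore H1.

Both barriers count from the separated molecules, at B3LYP-D3(BJ)/def2-SVP, with geometries and harmonic frequencies of that level, as ideal gases at 298.15 K and 1 atm each; in this class two molecules meet at the saddle point. Zero-point energy, thermal enthalpy and entropy all change on the way up; the first two changes, and minus the temperature times the third, make the electronic barrier a free energy of activation. On this step a correction of +13.2 kcal/mol links the electronic barrier, 22.5 kcal/mol, to the barrier in free energy, 35.7 kcal/mol. Two molecules become one unit at the saddle point, so free motion turns into vibration: the entropy term alone comes to +13.4 kcal/mol. A median correction of +12.8 kcal/mol comes from 126 counted steps of the class; the range +11.2 kcal/mol to +14.2 kcal/mol covers four of five; the step told here lies inside that range. To estimate a further step of this class, add 12.8 kcal/mol to its electronic barrier and expect to be within 1.6 kcal/mol, as for at least four in five counted steps. For this step the sum is 35.3 kcal/mol, the computed barrier 35.7 kcal/mol: a gap of 0.4 kcal/mol, inside the margin.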